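Student: In the four-membered ring ketone `N[C@@H]1CCC1=O`, which of the two ring bonds gives way first when it splits, and how high is the climb?

Tutor: Let us begin with what the drawing shows. With labels the ring is `N[C@H:1]1[C:5](=O)[CH2:4][CH2:8]1`. Four carbons make up the ring. C1 carries the amino group. C5 is the carbonyl carbon and sits next to C1. C4 and C8 are plain methylene carbons, joined to each other. The products are `[CH2:8]=[CH:1]N` and `[CH2:4]=[C:5]=O`. To get there, C1-C5 breaks and C4-C8 breaks. C1-C8 rises to a double bond, and C4-C5 rises to a double bond. The four reacting atoms are the ring itself.

What would one say from the structures alone? A forecaster reasoned that stretching the bond between the amino-bearing carbon and the carbonyl carbon would put positive character next to the nitrogen lone pair and negative character next to the carbonyl oxygen. It reasoned that the bond between the two methylene carbons would have no such help. The forecaster therefore expected the substituted bond to go first and the methylene bond to give way only past the saddle, so that the path would run in two stages through one transition state. The forecaster also expected the overall step to cost energy, so that the transition state should lie late. For the height, the forecaster thought that the pairing of amino and carbonyl groups across the breaking bond should bring the barrier down from that of an unsubstituted ring.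

Now we walk along the path. Two conventions are needed beforehand. On energies, barriers are counted from the minimum at the reactant end of the path; unless something else is named they are given in electronic energy, in the gas phase, at B3LYP-D3(BJ)/def2-SVP. On the bonds, the bond orders are of Wiberg's kind, in the IAO basis and the charges are IAO charges.

Look at the two breaking bonds near the start of the stretch: at 2% of the stretch of the path in which the bonds change the electronic energy at B3LYP-D3(BJ)/def2-SVP in the gas phase is 19.6 kcal/mol above the minimum at the reactant end of the path, with C1-C5 at 1.54 Å (bond order 0.91), C4-C8 at 1.78 Å (0.89).

Next, where is the top? The calculation places the saddle point so: the transition state comes at 53% of the stretch of the path in which the bonds change. On its position, the blind forecast that the transition state would be late does not hold: judged by how far the bond changes have come, the transition state is central.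

How do the two bonds stand relative to each other on the way? C4-C8 is half changed at 45% of the stretch of the path in which the bonds change, and C1-C5 is half changed at 60% of that stretch. On the sequence, the blind forecast that C1-C5 would change before C4-C8 along the path does not hold: along the path C4-C8 changes before C1-C5. On the shape of the path, the forecast that the path would run in two stages does not hold: the path runs in one stage.

Then look at both breaking bonds again near the product end of the stretch: at 97% of the stretch of the path in which the bonds change the electronic energy at B3LYP-D3(BJ)/def2-SVP in the gas phase is 31.9 kcal/mol above the minimum at the reactant end of the path, with C1-C5 at 2.35 Å (bond order 0.09), C4-C8 at 2.77 Å (0.02).

That leaves the height of the climb. For the path itself the calculation gives a barrier of 52.2 kcal/mol in electronic energy above the minimum at the reactant end of the path at B3LYP-D3(BJ)/def2-SVP in the gas phase. For the same geometries the calculation also gives a barrier of 56.2 kcal/mol in electronic energy above the minimum at the reactant end of the path at ωB97M-V/def2-TZVP//B3LYP-D3(BJ)/def2-SVP in the gas phase. As for the estimate made from the structures, the blind forecast of 44.0 kcal/mol for the barrier in electronic energy above the minimum at the reactant end of the path at B3LYP-D3(BJ)/def2-SVP in the gas phase came out 8.2 kcal/mol too low.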